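A: The bonds to make and break in `C[C:7]1=[C:1](c2ccoc2)[CH2:5]S[CH2:3]1>>C[c:7]1[c:1](-c2ccoc2)[cH:5]s[cH:3]1.[H][H]`: H5-H3 forms, H5-C5 breaks and C3-H3 breaks. As drawn, from left to right, this step is a loss of dihydrogen from a five-membered ring (a 1,4-elimination across the ring).

B: What happens to the rest of the ring?

A: The starting ring holds one sulfur and four carbons. C1 and C7 carry its double bond. In the drawn product, C5-C1 rises to a double bond, C7-C3 rises to a double bond, and C1-C7 drops to a single bond. The furan ring on C1 and the methyl group on C7 stay as drawn.

B: So one hydrogen leaves each of the two carbons bonded to sulfur. How high is the saddle point for that? And is "the barrier" one figure at all? Which energy do we quote, and counted from where?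

A: We fix a reference. Unless the sentence names something else, read every energy as electronic energy at ωB97M-V/def2-TZVP on geometries from B3LYP-D3(BJ)/def2-SVP in the gas phase and every barrier as measured from the reactant at its lowest located minimum. On that reference, the step carries a 63.3 kcal/mol barrier at ωB97M-V/def2-TZVP//B3LYP-D3(BJ)/def2-SVP in the gas phase, in electronic energy, above the reactant at its lowest located minimum.

B: That is bare electronic energy. What happens once vibrations enter?

A: Zero-point energy is the vibrational energy a molecule keeps even in its lowest state. The step then shows a 58.6 kcal/mol barrier at ωB97M-V/def2-TZVP//B3LYP-D3(BJ)/def2-SVP in the gas phase, in electronic energy with zero-point energy, above the reactant at its lowest located minimum.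

B: And enthalpy?

A: The calculation places the step at a 58.1 kcal/mol barrier at ωB97M-V/def2-TZVP//B3LYP-D3(BJ)/def2-SVP in the gas phase, in enthalpy, above the reactant at its lowest located minimum.

B: What comes next?

A: Here the step has a 59.1 kcal/mol barrier at ωB97M-V/def2-TZVP//B3LYP-D3(BJ)/def2-SVP in the gas phase, in free energy (harmonic, 1 atm), above the reactant at its lowest located minimum.

B: Does changing the standard state move that?

A: The change brings a 59.1 kcal/mol barrier at ωB97M-V/def2-TZVP//B3LYP-D3(BJ)/def2-SVP in the gas phase, in free energy (harmonic, 1 M), above the reactant at its lowest located minimum.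

B: And the low modes?

A: Treated by their own scheme, they bring a 59.0 kcal/mol barrier at ωB97M-V/def2-TZVP//B3LYP-D3(BJ)/def2-SVP in the gas phase, in free energy (low modes after Grimme, 1 atm), above the reactant at its lowest located minimum. With the other standard state, the entry is a 59.0 kcal/mol barrier at ωB97M-V/def2-TZVP//B3LYP-D3(BJ)/def2-SVP in the gas phase, in free energy (low modes after Grimme, 1 M), above the reactant at its lowest located minimum.

B: Keep the geometries and swap the functional and basis set. What then?

A: With the saddle point and the minima on both sides kept as optimised at B3LYP-D3(BJ)/def2-SVP, the barrier in electronic energy above the reactant at its lowest located minimum in the gas phase comes to 59.8 kcal/mol at B3LYP-D3(BJ)/def2-SVP, 59.8 kcal/mol at PBE0-D3(BJ)/def2-SVP, 66.3 kcal/mol at ωB97X-D/6-311+G(d,p), 65.0 kcal/mol at ωB97X-D/def2-TZVP and 63.3 kcal/mol at ωB97M-V/def2-TZVP.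

B: Against the level of the geometries themselves, what are the shifts?

A: From B3LYP-D3(BJ)/def2-SVP to PBE0-D3(BJ)/def2-SVP//B3LYP-D3(BJ)/def2-SVP the barrier, counted from the reactant at its lowest located minimum, moves by 0.0 kcal/mol: the two values count as about the same; both barriers are in electronic energy in the gas phase.

B: And the remaining two?

A: From B3LYP-D3(BJ)/def2-SVP to ωB97X-D/6-311+G(d,p)//B3LYP-D3(BJ)/def2-SVP the barrier, counted from the reactant at its lowest located minimum, rises by 6.5 kcal/mol; both barriers are in electronic energy in the gas phase. Next, from B3LYP-D3(BJ)/def2-SVP to ωB97X-D/def2-TZVP//B3LYP-D3(BJ)/def2-SVP the barrier, counted from the reactant at its lowest located minimum, rises by 5.2 kcal/mol; both barriers are in electronic energy in the gas phase.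

B: Where does the step lead, then?

A: The step ends with a reaction energy of 14.9 kcal/mol at B3LYP-D3(BJ)/def2-SVP in the gas phase, in electronic energy, between the minima at the two ends of the path. The same ends show a reaction energy of 15.5 kcal/mol at ωB97M-V/def2-TZVP//B3LYP-D3(BJ)/def2-SVP in the gas phase, in electronic energy, between the minima at the two ends of the path.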